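Bonds to make and break in `CCC(=O)CC[C@@:7](C)([CH3:8])[Se@@:9](C)=[O:3]>>CCC(=O)CC[C:7](C)=[CH2:8].C[Se:9][OH:3]`: H8-O3 forms, H8-C8 breaks and C7-Se9 breaks. In the drawn product, C8-C7 rises to a double bond and Se9-O3 drops to a single bond. The step drawn here, read from left to right, is a selenoxide syn elimination.

Reading the left side again, for later me: selenium Se9 carries a methyl group and O3, and it is bonded to C7. C7 carries a methyl group, the methyl carbon C8 and the chain with the ketone. H8 starts on C8 and ends on O3. The ketone is drawn alike on both sides. One product is the alkene `[CH2:8]=[C:7](C)CCC(=O)CC`, the other is `C[Se:9][OH:3]`, with C7 and Se9 now in separate molecules.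

The saddle point and the minima on both sides were optimised at B3LYP-D3(BJ)/def2-SVP in gas phase. Every other level here is a single point on those optimised structures. How high is the barrier at the level that found the saddle point? What do the other levels give for the same structures? How far does each one stand from that first number?

Unless something else is named, an energy here is an electronic energy at B3LYP-D3(BJ)/def2-SVP in the gas phase and a barrier is counted from the reactant at its lowest located minimum.

For this step, the calculation finds a barrier that comes to 18.9 kcal/mol above the reactant at its lowest located minimum, in electronic energy at B3LYP-D3(BJ)/def2-SVP in the gas phase. The first single point on the saddle point and its minima gives a barrier that comes to 21.5 kcal/mol above the reactant at its lowest located minimum, in electronic energy at B3LYP-D3(BJ)/def2-TZVP//B3LYP-D3(BJ)/def2-SVP in the gas phase. The second one brings a barrier that comes to 23.6 kcal/mol above the reactant at its lowest located minimum, in electronic energy at PBE0-D3(BJ)/def2-TZVP//B3LYP-D3(BJ)/def2-SVP in the gas phase. The third single point yields a barrier that comes to 27.2 kcal/mol above the reactant at its lowest located minimum, in electronic energy at M06-2X/def2-TZVP//B3LYP-D3(BJ)/def2-SVP in the gas phase.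

Now the reaction energies. The step from `CCC(=O)CCC(C)(C)[Se@@](C)=O` to its two products comes with a reaction energy that comes to 7.5 kcal/mol between the separate, relaxed molecules of the two sides, in electronic energy at B3LYP-D3(BJ)/def2-SVP in the gas phase. The first single point on those minima puts down a reaction energy that comes to 5.2 kcal/mol between the separate, relaxed molecules of the two sides, in electronic energy at B3LYP-D3(BJ)/def2-TZVP//B3LYP-D3(BJ)/def2-SVP in the gas phase. Next in my notes for the same step stands a reaction energy that comes to 9.2 kcal/mol between the separate, relaxed molecules of the two sides, in electronic energy at PBE0-D3(BJ)/def2-TZVP//B3LYP-D3(BJ)/def2-SVP in the gas phase. The third entry for this step is a reaction energy that comes to 4.9 kcal/mol between the separate, relaxed molecules of the two sides, in electronic energy at M06-2X/def2-TZVP//B3LYP-D3(BJ)/def2-SVP in the gas phase.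

Back to the saddle point, for the shifts, taking the single points in the same order. For the first of them, set against B3LYP-D3(BJ)/def2-SVP, B3LYP-D3(BJ)/def2-TZVP//B3LYP-D3(BJ)/def2-SVP raises the barrier, counted from the reactant at its lowest located minimum, by 2.6 kcal/mol; both barriers are in electronic energy in the gas phase. Turning to the second, set against B3LYP-D3(BJ)/def2-SVP, PBE0-D3(BJ)/def2-TZVP//B3LYP-D3(BJ)/def2-SVP raises the barrier, counted from the reactant at its lowest located minimum, by 4.7 kcal/mol; both barriers are in electronic energy in the gas phase. Closing the list, set against B3LYP-D3(BJ)/def2-SVP, M06-2X/def2-TZVP//B3LYP-D3(BJ)/def2-SVP raises the barrier, counted from the reactant at its lowest located minimum, by 8.3 kcal/mol; both barriers are in electronic energy in the gas phase.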